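Let us begin at the reactant end of the path, with the two partners side by side on the board: the alkyne `C[C:9]#[C:4]C` and the sulfenic acid `CC(C)[S:3][OH:7]`. We write the whole step out once, with its labels, to keep our eyes on the reacting atoms: `C[C:9]#[C:4]C.CC(C)[S:3][OH:7]>>CC(C)[S@@:3](/[C:4](C)=[CH:9]/C)=[O:7]`. In the alkyne, C4 and C9 are joined by a triple bond, and each of them carries a methyl group. In the sulfenic acid, S3 carries an isopropyl group and is bonded to O7, and O7 carries the hydrogen H7. The step drawn here, read from left to right, is a syn addition of a sulfenic acid to an alkyne over five centres, giving the vinyl sulfoxide.

Now we read across the arrow. On the right, the former H7 is bonded to C9, S3 is bonded to C4, and O7 is bonded to S3 alone. Two bonds form, C9-H7 and C4-S3, and one breaks, O7-H7. C9-C4 drops to a double bond, and S3-O7 rises to a double bond as drawn. That leaves us with open questions on where and how these changes happen along the path.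

We fix our terms at this point. For what comes, the level is B3LYP-D3(BJ)/def2-SVP in the gas phase, the energies are given in electronic energy and a barrier is counted from the complex of the two partners, unless something else is named. The bond orders are of Wiberg's kind, in the IAO basis.

We put our finger on C9-H7, C4-S3 and O7-H7. 2% of the way along the stretch of the path in which the bonds change, the electronic energy at B3LYP-D3(BJ)/def2-SVP in the gas phase lies 10.6 kcal/mol above the complex of the two partners; C9-H7 measures 1.92 Å (bond order 0.07), C4-S3 measures 2.78 Å (0.07), O7-H7 measures 0.99 Å (0.79).

Where does the transition state lie? 43% of the stretch of the path in which the bonds change lies before the transition state. How high does it stand? For the saddle point the calculation has a barrier that comes to 21.1 kcal/mol in electronic energy above the complex of the two partners at B3LYP-D3(BJ)/def2-SVP in the gas phase. Beside it we write a barrier that comes to 24.7 kcal/mol in electronic energy above the complex of the two partners at ωB97M-V/def2-TZVP//B3LYP-D3(BJ)/def2-SVP in the gas phase. How far have the bond changes come at that point? Judged by how far the bond changes have come at the transition state, 40% on average (under 40% early, over 60% late), the transition state is central; the per cent of the stretch says where it lies on the way, which is another measure.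

We turn to H7, the atom that passes from O7 to C9. Do O7-H7 and C9-H7 change together or one after the other? Along the path O7-H7 and C9-H7 change together. And at the transition state, is one of the two further along? O7-H7 and C9-H7 are about equally far along at the transition state. Now we bring in S3 and C4. Where do C9-H7 and C4-S3 each reach half of their change? C9-H7 reaches half of its change at 45% of the stretch of the path in which the bonds change, and C4-S3 reaches half of its change at 45% of that stretch. We can write one plain statement under all of this: along the path the bonds change in one stage.

We return to the same three bonds, C9-H7, C4-S3 and O7-H7. 77% of the way along the stretch of the path in which the bonds change, the electronic energy at B3LYP-D3(BJ)/def2-SVP in the gas phase lies 2.2 kcal/mol above the complex of the two partners; C9-H7 measures 1.11 Å (bond order 0.82), C4-S3 measures 2.07 Å (0.72), O7-H7 measures 1.74 Å (0.10). At 77% of that stretch the path is not yet at its end: the energy there lies 16.7 kcal/mol above the minimum at the product end of the path. For the step as a whole we write down a reaction energy of -14.5 kcal/mol in electronic energy between the minima at the two ends of the path at B3LYP-D3(BJ)/def2-SVP in the gas phase.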